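A hydroxyl group and a methyl group sit on one end of a carbon-carbon double bond, a methyl group and a methylene group sit on the other, and the methylene leads on to the nitrogen of a formamide: `C/[C:2](O)=[C:7](\C)C[NH:4][CH:9]=O>>C[C@:2](O)([CH:9]=O)[C@:7]1(C)C[NH:4]1`. What changes in this step is this: a carbon-carbon bond forms, a carbon-nitrogen bond forms, a carbon-nitrogen bond breaks and a carbon-carbon double bond becomes a single bond; the class of this step holds steps that start from one molecule, taken from two public data sets and computed anew, that share one pattern of such changes with it. Membership goes by the changing bonds and by which of them share an atom, not by what else the molecule bears; the largest member has 10 non-hydrogen atoms. The reactant is a single open chain that holds an enol and a formamide. C2 is the end of the double bond with the hydroxyl group and C7 is the other end. N4 bears one hydrogen and the formyl carbon C9, which in turn bears one hydrogen and a doubly bonded oxygen. N4 stands two bonds from C7, through the methylene, and C9 stands four bonds from C2 along the chain. The formyl group passes from N4 to C2: N4-C9 breaks and C2-C9 forms. In the same step N4-C7 forms and C2-C7 drops to a single bond. At the saddle point the reacting atoms C2, C7, N4 and C9 form a ring of four atoms. The product holds a new ring of three atoms, made up of C7, the methylene carbon and N4, and C2, joined to that ring at C7, bears the hydroxyl group, a methyl group and the formyl group. Measured from the minimum at the reactant end of the path, the two barriers share one level, B3LYP-D3(BJ)/def2-SVP in the gas phase, which also gave geometries and harmonic frequencies; in this class one molecule passes through the saddle point. Vibrations keep half a quantum each even at absolute zero: the zero-point energy; its change on the way to the saddle point goes into the barrier. This step's barrier goes from 65.9 kcal/mol in electronic energy to 65.0 kcal/mol with zero-point energy: by -0.9 kcal/mol. Among 180 steps of this class the correction runs from -3.8 kcal/mol to -1.2 kcal/mol in four cases of five, with -2.0 kcal/mol as its median; the step told here lies over that range. For a further step of the class: its electronic barrier less 2.0 kcal/mol, margin 1.8 kcal/mol: enough in at least four of five counted steps. On this step the rule predicts 63.9 kcal/mol, the calculation finds 65.0 kcal/mol, 1.1 kcal/mol away, inside the margin; the margin is the greater distance from the median to an end of the range, so a step past the end nearer the median may still fall inside it.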